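`O=[N+]([O-])c1cccc([N:9]=[N+:3]=[N-:2])c1.C1[CH:6]=[CH:4]1`

An aryl group sits on N9, the nitrogen at one end of the azide chain, and a methylene carbon sits next to both C4 and C6, the two alkene carbons: `O=[N+]([O-])c1cccc([N:9]=[N+:3]=[N-:2])c1.C1[CH:6]=[CH:4]1>>O=[N+]([O-])c1cccc([N:9]2[N:3]=[N:2][C@H:4]3C[C@@H:6]23)c1`.

The step drawn here, read from left to right, is a 1,3-dipolar cycloaddition of an azide to an alkene.

What is each molecule? The azide `[N-:2]=[N+:3]=[N:9]c1cccc([N+](=O)[O-])c1` is a benzene ring with two substituents in a meta relationship, a nitro group and the chain N9, N3, N2. N9 is bonded to a ring carbon, N3 in the middle of the chain carries a formal positive charge, and N2 at the free end carries a formal negative charge. The partner `[CH:4]1=[CH:6]C1` is cyclopropene, a three-membered ring in which C4 and C6 are joined by a double bond. Each of these two carbons bears one hydrogen, and the methylene carbon is the third ring atom.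

Which bonds form? N9-C6 forms at one end of the chain and N2-C4 forms at the other.

Which drawn bonds lose a double bond? N9-N3 drops to a single bond, and C6-C4 drops to a single bond. The formal charges on N3 and N2 are gone in the drawn product.

What stands on the right of the arrow? The product `O=[N+]([O-])c1cccc([N:9]2[N:3]=[N:2][C@H:4]3C[C@H:6]32)c1` holds a five-membered ring of N9, N3, N2, C4 and C6, and this ring shares the bond C6-C4 with the three-membered ring. C6 now bears the aryl-substituted nitrogen, C4 bears the unsubstituted end of the chain, and both carbons are drawn as stereocentres.

One level serves throughout, B3LYP-D3(BJ)/def2-SVP, and the energies are electronic; every structure stays as optimised in the gas phase; a solvent model changes the energy alone; the zero of every barrier is the separated molecules.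

The barrier of this step is 9.6 kcal/mol in a conductor-like polarizable continuum model of acetonitrile, 8.7 kcal/mol in the SMD (solvation model based on density) continuum model of acetonitrile, a shift of -0.9 kcal/mol with the change of model.

With 647 steps of this class counted, the median of the shifts is -1.4 kcal/mol, and -1.7 kcal/mol to -1.0 kcal/mol is the span of eight in ten; this step is one of the counted; it lies above that span.

Where a further step of this class comes in, to get the barrier in the SMD model of acetonitrile, take 1.4 kcal/mol off the one in the conductor-like model of acetonitrile; the margin on that is 0.4 kcal/mol, the farthest that the span runs from its median; no error of a continuum model is in that margin, only the spread of the shift.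

On the present step 9.6 kcal/mol less 1.4 kcal/mol comes out at 8.2 kcal/mol, beside 8.7 kcal/mol computed in the SMD model of acetonitrile, so that 0.5 kcal/mol lies between the two, outside the margin; with nothing taken off the gap would be 0.9 kcal/mol.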